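I start with what is drawn: `CC(=O)N[C@@H]1[C@@H]([OH:6])[C@H](O)[C@@H](CO)O[C@H]1SC(=S)N1CCCC1.CN(C)c1cc[n+:1]([C:9](C)=O)cc1.CC(=O)[O-:4]>>CC(=O)N[C@@H]1[C@@H]([O:6][C:9](C)=O)[C@H](O)[C@@H](CO)O[C@H]1SC(=S)N1CCCC1.CC(=O)[OH:4].CN(C)c1cc[n:1]cc1`. The substrate has a six-membered ring that holds one oxygen. O6 is a hydroxyl oxygen on that ring, and H6 is its hydrogen. The acetyl dimethylaminopyridinium bears the positive charge on N1, and N1 is bonded to the acetyl carbon C9. The acetate bears the negative charge on O4. In the products, O6 is bonded to C9, O4 is bonded to the former H6, and the pyridine ring at N1 is neutral. So O6-C9 and H6-O4 form, while C9-N1 and O6-H6 break. The drawing shows an acyl transfer from an acyl pyridinium ion to an alcohol, with a carboxylate taking the proton.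

The forecaster saw the drawings, the changing bonds, the method and what was asked, and no number. I follow its reasoning now. The forecaster expected a tight ion pair in the gas phase, with the acetate held close to the cation and to the hydroxyl. The forecaster reasoned that this contact would have to be partly given up. The barrier should pay for that loss, and for bending the acetyl group toward a tetrahedral shape. The forecaster thought the dimethylamino group would make C9 less electrophilic, but that the pyridine would remain a good leaving group.

Next, the two bonds I care about. The forecaster judged that a bare alkoxide-like oxygen would not be viable here. The proton should be substantially shared. The forecaster assumed acetate to be a strong base in the gas phase, so O6-H6 should be stretched well beyond its normal length. The forecaster thought C9-N1 long and weak in the acylpyridinium. It should stretch further as O6 adds, since the electron-rich tetrahedral centre would expel the neutral pyridine readily.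

Now I turn to the calculation. The energies and geometries were obtained with a neural network potential named OrbMol v2. The potential stands in for ωB97M-V with def2-TZVPD. A small network taught on like steps at the potential's target DFT level corrected each electronic energy. Energies are gas-phase electronic energy, counted from the starting minimum; at the reactant end the molecules lie together as a single complex.

I take the height of the step now. The computation returns a barrier of 11.0 kcal/mol. The blind forecast of 13.0 kcal/mol for the barrier lies 2.0 kcal/mol over the calculated value. The step comes with a reaction energy of -8.8 kcal/mol between the two end minima, the products staying together as one complex. The start is one located arrangement of the partners, in one conformer, which need not be the lowest.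

I go through the transition state bond by bond, and I take the two new bonds now. The computed structure has O6-C9 at 1.95 Å at the transition state, against O6-C9 measuring 1.37 Å at the path's product end. For the proton's new partner, I find H6-O4 at 1.18 Å at the saddle point, against H6-O4 measuring 0.99 Å at the path's product end. GFN2-xTB gave the Wiberg bond orders. I write down O6-C9 with a bond order of 0.31 at the saddle and H6-O4 with a bond order of 0.46.

The two breaking bonds remain. I begin with the carbon-nitrogen bond. I note C9-N1 with a bond order of 0.84. I set C9-N1 measuring 1.47 Å at the path's start beside a C9-N1 length of 1.52 Å in the transition structure. The guess of 1.85 Å for C9-N1 is 0.33 Å longer than the calculated value.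

The oxygen-hydrogen bond comes now. I record O6-H6 with a bond order of 0.36. My final pair is O6-H6 measuring 1.00 Å at the reactant end and O6-H6 measuring 1.23 Å at the saddle point. The guess of 1.25 Å for O6-H6 is 0.02 Å longer than the calculated value. Zero-point energy is left out of the electronic energies, and a hydrogen moves in this step. A hydrogen bond that is not drawn joins a hydroxyl hydrogen that stays on its atom to an oxygen (two bonds from O4) at all three points. The path ends with the pyridine off the carbon, and a shallow adduct in between cannot be ruled out at the reference level.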